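Start with the groups on and next to the reacting atoms in this reaction: `c1cc([N+:9](=[CH2:10])[CH-:2]/[CH:3]=[CH:4]\[CH3:5])co1>>c1cc([N:9]([CH3:10])/[CH:2]=[CH:3]\[CH:4]=[CH2:5])co1`. As drawn, from left to right, this step is a [1,6] shift of hydrogen from a methyl group, cis to the dipole on the far carbon of the vinyl group, to the methylene end of a vinyl azomethine ylide, giving an N-methyl-1-aminodiene. What does N9 carry? It carries three groups: a furan ring, bound through the ring carbon two bonds from the oxygen; the methylene carbon C10, joined to N9 by a double bond; and C2, which bears one hydrogen. N9 holds a formal positive charge and C2 a formal negative one. From C2 the chain runs on to C3, which is double-bonded to C4. C4 bears one hydrogen and the methyl carbon C5, and H5 is one of the three hydrogens on C5. Which bonds change? H5-C5 breaks and H5-C10 forms. N9-C10 drops to a single bond, C3-C2 rises to a double bond, C4-C3 drops to a single bond, and C5-C4 rises to a double bond. What is new in the product? It has no formal charges, C10 now bears three hydrogens, and C5 bears two. Electronic energies in the gas phase, barriers from the reactant at its lowest located minimum; both levels on geometries from B3LYP-D3(BJ)/def2-SVP. This step's barrier is 7.2 kcal/mol at M06-2X/def2-TZVP and 6.7 kcal/mol at ωB97M-V/def2-TZVP: it moves by -0.5 kcal/mol. In its class the 127 steps computed alike have a median move of -0.6 kcal/mol; eight of ten of those steps lie between -1.2 kcal/mol and 0.0 kcal/mol: this step lies inside that span. For a next step computed alike expect the barrier at ωB97M-V/def2-TZVP within 0.6 kcal/mol of its barrier at M06-2X/def2-TZVP plus the class's median: the sum lay that near in eight of ten or more of the steps counted. With no median added, this step's two barriers, 7.2 kcal/mol and 6.7 kcal/mol, are 0.5 kcal/mol apart; with the median added the sum reads 6.6 kcal/mol and misses by 0.1 kcal/mol: within the allowance. This step does not belong to the 127 steps counted.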